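Which bonds change in the step `C[C:8](N)([NH:4][C:7](=O)O)[CH3:2]>>[H]/[N:4]=[C:8](\C)N.O=[C:7](O)[CH3:2]`, and how high is its barrier? As drawn, C8 bears two methyl groups, one of them with the labelled carbon C2, then an amino group and N4. N4 bears one hydrogen and the carbonyl carbon C7, and C7 also bears a carbonyl oxygen and a hydroxyl group, which makes the reactant a carbamic acid. This step is classed by the bonds that change in it: a carbon-carbon bond forms, a carbon-carbon bond breaks, a carbon-nitrogen bond breaks and a carbon-nitrogen single bond becomes a double bond; the other members are steps that start from one molecule, taken from two public data sets and computed anew, that share this pattern. The class takes in which changing bonds share an atom and leaves out all else in a structure; in size the members go up to 10 non-hydrogen atoms. One molecule gives two molecules here. C2-C7 forms, and C8-C2 breaks: the methyl carbon C2, with its three hydrogens, is bonded to C8 in the reactant and to C7 in the products. N4-C7 breaks as well, which parts the carboxyl carbon from the nitrogen. C8-N4 rises to a double bond. At the saddle point, C2, C7, N4 and C8 make up a ring of four atoms. One product is acetic acid, `[CH3:2][C:7](=O)O`, in which C7 now bears the methyl group of C2 in place of N4. The other is acetamidine, `[H]/[N:4]=[C:8](\C)N`, in which C8 now bears a double bond to N4 and has lost C2.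

In this class one molecule passes through the saddle point; level, geometries and harmonic frequencies: B3LYP-D3(BJ)/def2-SVP, gas phase; both barriers count from the minimum at the reactant end of the path. Vibrations keep half a quantum each even at absolute zero: the zero-point energy; its change on the way to the saddle point goes into the barrier. -3.4 kcal/mol: that is the correction of this step, whose barrier is 81.8 kcal/mol in electronic energy and 78.4 kcal/mol with zero-point energy. Over 151 counted steps of the class: a median correction of -3.2 kcal/mol, -4.2 kcal/mol to -2.4 kcal/mol for four in five; this step's correction lies inside that range. With 3.2 kcal/mol taken off, the electronic barrier met the barrier with zero-point energy within 1.0 kcal/mol in at least four of five counted steps; the same serves for a further step of the class. The rule's answer for this step is 78.6 kcal/mol, the calculated barrier 78.4 kcal/mol; they part by 0.2 kcal/mol: inside the margin.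

How often such an estimate holds was counted on some computed cases of the class; for further cases it may hold less often.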